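Which bonds are made and broken in `C[B:5](C)[C@@H:3]1[CH:6]=[CH:1][CH:7]=[C:2]1C(F)F>>C[B:5](C)[C@H:6]1[CH:3]=[C:2](C(F)F)[CH:7]=[CH:1]1`, and where does the barrier of this step stand among its like?

B5-C6 has to form and B5-C3 has to break. The step drawn here, read from left to right, is a [1,5]-sigmatropic shift of a boryl group around a cyclopentadiene ring. The reactant is a five-membered carbon ring whose atoms run C3, C6, C1, C7, C2 and back to C3. C3 is its one saturated ring carbon: it bears a hydrogen and the boron B5, and it is bonded to both C6 and C2. B5 carries two methyl groups, and C3 is its third bonding partner, which makes the boron three-coordinate as drawn. Neither the boron nor any other atom carries a formal charge. The ring holds two double bonds, C6-C1 and C7-C2, joined through the single bond C1-C7. C6, C1 and C7 each bear a hydrogen. C2 bears the difluoromethyl group, on the ring carbon next to C3. C6 is the other neighbour of C3, and it is the atom that takes up the boron. In the same step C6-C1 drops to a single bond, C7-C2 drops to a single bond, C3-C2 rises to a double bond and C1-C7 rises to a double bond. Both methyl groups stay on B5, and the difluoromethyl group stays on C2. The product has C6 as its one saturated ring carbon, bearing B5 and a hydrogen, and C3 now lies between C6 and the substituted C2.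

Gas phase, electronic energies, barriers from the reactant at its lowest located minimum; the geometries come from B3LYP-D3(BJ)/def2-SVP. At M06-2X/def2-TZVP this step's barrier is 4.8 kcal/mol, at ωB97M-V/def2-TZVP 5.8 kcal/mol: a move by +1.0 kcal/mol. Eight of ten of the 38 steps of its class computed alike show a move between 0.0 kcal/mol and +0.9 kcal/mol, with a median of +0.7 kcal/mol: this step lies over the upper end of that span. In eight of ten or more of these steps the class's median, added to the barrier at M06-2X/def2-TZVP, gave the barrier at ωB97M-V/def2-TZVP to within 0.7 kcal/mol: on a next step of the class computed alike allow for that much. For this step too the sum came within the allowance: 5.5 kcal/mol, 0.3 kcal/mol from its barrier at ωB97M-V/def2-TZVP; that allowance is the span's longer side: a step can lie beyond the nearer end of the span and within the allowance; without the median added the miss is 1.0 kcal/mol; this step is one of the 38 steps counted.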